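`O=[N+]([O-])/[CH:2]=[CH:7]/[CH:6]=[CH2:5].N#CCOC(=O)[CH:8]=[CH2:3]`

The bonds that have to be made and broken, from C5-C8 and C2-C3 to the double bonds of both molecules, are read from the reaction `O=[N+]([O-])/[CH:2]=[CH:7]/[CH:6]=[CH2:5].N#CCOC(=O)[CH:8]=[CH2:3]>>N#CCOC(=O)[C@H:8]1[CH2:5][CH:6]=[CH:7][C@@H:2]([N+](=O)[O-])[CH2:3]1`. The step drawn here, read from left to right, is a Diels-Alder reaction. The left-hand molecule is an open chain of four carbons, C5, C6, C7 and C2, with the double bonds C5-C6 and C7-C2 joined by the single bond C6-C7. Its end C5 is an unsubstituted methylene, and its other end C2 carries one hydrogen and the nitro group; the nitro group and C6 stand trans across C7-C2. The second molecule is the cyanomethyl ester of acrylic acid. Its double bond runs from C3, a methylene end, to C8, which carries one hydrogen and the ester group, and the alkoxy oxygen of that ester leads through a methylene to the cyano group. C5-C8 forms and C2-C3 forms. C5-C6 drops to a single bond, C7-C2 drops to a single bond, C8-C3 drops to a single bond, and C6-C7 rises to a double bond. New in the product is a six-membered carbon ring with C6-C7 as its double bond; C2 now bears the nitro group and C8 the ester group, both as drawn stereocentres, with the methylene C3 between them. At the saddle point the reacting atoms form a ring of six atoms, endo and s-cis: the oxygen of the carbonyl group on C8 stands on the same side of its bond to C8 as the double bond C8-C3. B3LYP-D3(BJ)/def2-SVP for energies, geometries and harmonic frequencies alike, ideal gases at 298.15 K and 1 atm each; in this class two molecules meet at the saddle point, and barriers count from the separated molecules. Three terms lead from the electronic barrier to the free energy of activation: zero-point energy, thermal enthalpy, and minus the temperature times the entropy, each as a change. +16.1 kcal/mol: that is the correction of this step, whose barrier is 7.2 kcal/mol in electronic energy and 23.3 kcal/mol in free energy. By itself the entropy term is +15.1 kcal/mol: two molecules that moved freely are one unit at the saddle point, and that motion is now vibration. 3,917 of this class's steps give a median correction of +15.0 kcal/mol; their middle four fifths span +14.2 kcal/mol to +15.8 kcal/mol; the step told here lies over that range. The rule to carry over: electronic barrier plus 15.0 kcal/mol gives the barrier in free energy, within 0.8 kcal/mol for at least four in five counted steps. Applied here the rule yields 22.2 kcal/mol, the calculation 23.3 kcal/mol; that leaves 1.1 kcal/mol, which is outside the margin.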